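I start with what is drawn. One partner is `N[CH:1]=[O:4]`: the carbonyl carbon C1 carries an amino group and is double-bonded to O4. The other partner is `N/[CH:8]=[CH:6]/O`: C8 carries an amino group, C6 carries a hydroxyl group, and a double bond joins the two carbons. The product is `N[C@H:1]1[O:4][C@H:8](N)[CH:6]1O`, a ring of four atoms. I read it round: C1, O4, C8, C6. So two new bonds are needed. C1-C6 forms. O4-C8 forms. The two double bonds inside the ring are drawn single in the product.

What would one expect from the drawing alone? A forecaster who saw only the structures reasoned that the amino group on C8 should push electron density onto C6. It reasoned that C8 could then bear positive charge. The forecaster thought that C1 would be the electrophilic end of the carbonyl group, and that the amino group on C1 would dampen this. The forecaster concluded that C6 would attack C1 first, and that O4 would close on C8 only afterwards. It expected a single saddle point with the ring closure trailing behind it, so the path should run in two stages. The forecaster judged that the transition state would sit midway in overall progress. It expected the dampened carbonyl carbon, the small ring and the absence of any surroundings for separated charge to keep the barrier up.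

Now I walk the path. I need conventions before any number. For the energies, what follows is electronic energy at B3LYP-D3(BJ)/def2-SVP in the gas phase wherever nothing else is named, with each barrier counted from the complex of the two partners. For the bonds, charges are IAO charges and bond orders are Wiberg bond orders in the IAO basis.

I look at the two new contacts near the reactant end of the stretch. The calculation gives a point there: at 25% of the stretch of the path in which the bonds change the electronic energy at B3LYP-D3(BJ)/def2-SVP in the gas phase is 49.9 kcal/mol above the complex of the two partners, with C1-C6 at 1.98 Å (bond order 0.29), O4-C8 at 2.25 Å (0.06).

Where is the top? By the calculation, the transition state comes at 40% of the stretch of the path in which the bonds change. On its place between the two ends: the blind forecast that the transition state would be central holds: judged by how far the bond changes have come, the transition state is central. How do the two contacts compare there? The calculation finds that at the transition state, O4-C8 is less advanced than C1-C6.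

How high is the top? The calculation gives a barrier of 56.5 kcal/mol in electronic energy above the complex of the two partners at B3LYP-D3(BJ)/def2-SVP in the gas phase. On the same geometry the calculation also gives a barrier of 53.4 kcal/mol in electronic energy above the complex of the two partners at ωB97M-V/def2-TZVP//B3LYP-D3(BJ)/def2-SVP in the gas phase. On the height: the blind forecast of 27.0 kcal/mol for the barrier in electronic energy above the complex of the two partners at B3LYP-D3(BJ)/def2-SVP in the gas phase came out 29.5 kcal/mol too low.

Next I ask where each new bond passes its midpoint. For the carbon-carbon contact, C1-C6 reaches half of its change at 36% of the stretch of the path in which the bonds change. For the oxygen-carbon contact, O4-C8 reaches half of its change at 56% of that stretch. On the sequence: the blind forecast that C1-C6 would change before O4-C8 along the path has the numbers leaning its way: they put C1-C6 ahead, though not by enough on every measure for a firm call. On the shape of the path: the forecast that the path would run in two stages does not hold: the path runs in one stage.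

I finish at the product end and look at the ring once again. The calculation gives a point there: at 97% of the stretch of the path in which the bonds change the electronic energy at B3LYP-D3(BJ)/def2-SVP in the gas phase is 24.1 kcal/mol above the complex of the two partners, with C1-C6 at 1.55 Å (bond order 0.93), O4-C8 at 1.62 Å (0.79).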